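Nothing here goes on trust, so the drawing comes first. At the reactant end of the path the drawing shows two molecules, with every bond of the reactants still in place: `COC(=O)C[N+:9](=[CH2:2])[O-:5].N#CC[N:1]=[CH2:6]>>COC(=O)C[N:9]1[CH2:2][CH2:6][N:1](CC#N)[O:5]1`. As drawn, from left to right, this step is a 1,3-dipolar cycloaddition of a nitrone to an imine. This way round is one of two ways in which these two partners could add; calculation alone does not settle which way such partners take in an experiment.

Read the left side atom by atom. The nitrone `COC(=O)C[N+:9](=[CH2:2])[O-:5]` has N9 as its middle atom, double-bonded to the methylene carbon C2 and single-bonded to O5. N9 carries the formal positive charge and O5 the formal negative charge, and N9 also bears a methylene group that leads to the methyl ester. The imine `N#CC[N:1]=[CH2:6]` has a double bond between N1 and the methylene carbon C6, and N1 bears the cyanomethyl group.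

Two bonds form: C2-C6 and O5-N1. C2-N9 drops to a single bond, and so does C6-N1. The right side, `COC(=O)C[N:9]1[CH2:2][CH2:6][N:1](CC#N)[O:5]1`, holds a ring of five atoms: N9, C2, C6, N1 and O5. The ester group stays on N9 and the cyanomethyl group stays on N1. Both formal charges are gone from the drawing on the right. The drawing says nothing on energies or on timing, and those are the open matters.

Energies are given in electronic energy at B3LYP-D3(BJ)/def2-SVP in the gas phase and a barrier is counted from the complex of the two partners, unless something else is named. This step's numbers are for its endo transition state. Bond orders are Wiberg bond orders in the IAO basis and charges are IAO charges.

Start with the atom pairs of the new bonds, C2 with C6 and O5 with N1. How far apart are they, and how much bond order do they hold, at a point on the climb? Once 25% of the stretch of the path in which the bonds change lies behind, the electronic energy at B3LYP-D3(BJ)/def2-SVP in the gas phase has come to 14.1 kcal/mol above the complex of the two partners; C2-C6 measures 2.27 Å (bond order 0.18), O5-N1 measures 2.46 Å (0.10).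

Where does the transition state lie? The transition state lies at 51% of the stretch of the path in which the bonds change. Is that saddle point early or late, judged by its bonds? Early or late is judged here by the bond orders: on average the two forming bonds have come 48% of their way at the transition state (early under 40%, late over 60%), which makes it central; the place on the way, in per cent of the stretch, is a second measure.

How high does it stand? The calculation gives a barrier of 23.0 kcal/mol at B3LYP-D3(BJ)/def2-SVP in the gas phase, in electronic energy, above the complex of the two partners. Beside it stands a barrier of 28.4 kcal/mol at ωB97M-V/def2-TZVP//B3LYP-D3(BJ)/def2-SVP in the gas phase, in electronic energy, above the complex of the two partners.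

Which of C2-C6 and O5-N1 has come further at the transition state? C2-C6 is further along than O5-N1 at the transition state. Do the two bonds change together, or one after the other? Along the path C2-C6 changes before O5-N1. At which places on the stretch does each reach its midpoint? C2-C6 is half changed at 45% of the stretch of the path in which the bonds change, and O5-N1 is half changed at 66% of that stretch. Along the path the bonds change in one stage.

One more check on C2-C6 and O5-N1: what do they show at the far side of the stretch? Once 97% of the stretch of the path in which the bonds change lies behind, the electronic energy at B3LYP-D3(BJ)/def2-SVP in the gas phase has come to 14.0 kcal/mol above the complex of the two partners; C2-C6 measures 1.56 Å (bond order 0.96), O5-N1 measures 1.64 Å (0.79).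

The path goes on beyond the point at 97% of that stretch: the energy there is still 3.4 kcal/mol above the minimum at the product end of the path. The step comes to a 10.6 kcal/mol reaction energy at B3LYP-D3(BJ)/def2-SVP in the gas phase, in electronic energy, between the minima at the two ends of the path.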